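A: In `O=[c:6]1[o:7][n:2][c:9](-[c:4]2ccc(-c3ccc(Br)cc3)nc2)[o:5]1>>O=[C:6]=[O:7].Brc1ccc(-c2cc[c:4]([N:2]=[C:9]=[O:5])cn2)cc1` one bond has to be made, C4-N2, and three have to be broken: C4-C9, N2-O7 and C6-O5.

B: Where do those atoms stand in the reactant?

A: `O=[c:6]1[o:7][n:2][c:9](-[c:4]2ccc(-c3ccc(Br)cc3)nc2)[o:5]1` has a five-membered ring that runs C6, O7, N2, C9, O5 and back to C6. C6 also carries a carbonyl oxygen outside the ring, and N2 is double-bonded to C9 as drawn. C9 carries the aryl group through C4, a carbon of a six-membered ring with one ring nitrogen, and one of the two carbons next to that nitrogen carries a para-bromophenyl group.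

B: Does any bond change at the bromine or inside the nitrogen-bearing aryl ring?

A: None does; of those atoms C4 alone takes part, through its bond to C9 and its new bond to N2.

B: What leaves?

A: With N2-O7 and C6-O5 broken, C6 keeps O7 and its carbonyl oxygen, and that fragment is carbon dioxide, `O=[C:6]=[O:7]`. O7-C6 rises to a double bond.

B: And what remains on the aryl group?

A: N2 trades O7 for C4 and keeps its link to C9, while C9 gives up C4 and keeps O5. C9-O5 rises to a double bond, and the chain from C4 through N2 and C9 to O5 is the isocyanate `O=C=Nc1ccc(-c2ccc(Br)cc2)nc1`.

B: So the aryl group shifts from C9 to N2 in the same step that opens the ring?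

A: Yes, one step carries the reactant to both products.

B: Each number in a solvent rests on single points at the gas-phase geometries, in electronic energy at B3LYP-D3(BJ)/def2-SVP, and is set against the gas phase; the barrier is counted from the minimum at the reactant end of the path; up to 0.5 kcal/mol counts as about the same.

A: For this step the calculation finds a barrier of 42.0 kcal/mol in the gas phase.

B: The ring atoms C6 and O7 end up in one product, and N2, C9 and O5 in the other.

A: With the conductor-like model, acetonitrile lowers the barrier by 0.2 kcal/mol; toluene lowers it by 0.1 kcal/mol: both count as about the same as in the gas phase.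

B: With SMD, acetonitrile lowers the barrier by 0.4 kcal/mol; toluene lowers it by 0.1 kcal/mol: both count as about the same as in the gas phase.

A: For each solvent the two continuum models, the conductor-like one and SMD, give barriers within 0.5 kcal/mol of each other.

B: The charges are IAO charges.

A: The labelled atoms are C4 of the aryl group and N2, O5, C6, O7 and C9 of the ring as drawn in the reactant; at them C4-N2 forms, C4-C9, N2-O7 and C6-O5 break, and C9-O5 and O7-C6 each rise to a double bond.

B: Signs aside, the labelled atoms bear 0.32 e more charge at the transition state than at the reactant end of the path.

A: Of every 100 steps computed alike whose labelled atoms bear over 0.10 e more charge, signs aside, at the transition state, acetonitrile in the conductor-like model lowers the barrier in 62, leaves it about the same in 21 and raises it in 17: this step is one of the 21 with about the same barrier; in SMD acetonitrile leaves this step's barrier about the same.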